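I look at the drawing. `C[NH:5][N:9]=O.C[C:1]#[N:2]>>C/[C:1](=[N:2]/[N:9]=O)[NH:5]C` On the left, N5 carries a methyl group and one hydrogen, and it is bonded to N9. N9 carries the oxygen by a double bond. In the other molecule, C1 carries a methyl group and is tied to N2 by a triple bond. N2 has no other neighbour. On the right, C1 keeps its methyl group and now holds N5, which keeps its own methyl group and its hydrogen. N2 now holds N9, and N9 keeps its oxygen.

So I can list the changes. Two bonds form: N5-C1 and N9-N2. One breaks: N5-N9. C1-N2 is drawn as a triple bond on the left and as a double bond on the right. N9 and its oxygen change partner, from N5 to N2. At the saddle point, the reacting atoms form a ring of four atoms.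

Two questions are open. How high is this saddle point? How far does that number differ from level to level?

The saddle point and the minima on both sides were optimised at B3LYP-D3(BJ)/def2-SVP. Every other level here is a single point on those geometries. Unless something else is named, an energy here is an electronic energy at B3LYP-D3(BJ)/def2-SVP in the gas phase, and a barrier is counted from the separated molecules. My reference comes from the geometry's own level, with a 47.3 kcal/mol barrier in electronic energy above the separated molecules at B3LYP-D3(BJ)/def2-SVP in the gas phase.

I keep the same basis set next, and this single point gives a 52.0 kcal/mol barrier in electronic energy above the separated molecules at B3LYP/def2-SVP//B3LYP-D3(BJ)/def2-SVP in the gas phase. In electronic energy in the gas phase, the change from B3LYP-D3(BJ)/def2-SVP to B3LYP/def2-SVP//B3LYP-D3(BJ)/def2-SVP raises the barrier, counted from the separated molecules, by 4.7 kcal/mol.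

Now I take another functional and another basis set, and the calculation arrives at a 57.9 kcal/mol barrier in electronic energy above the separated molecules at M06-2X/def2-TZVP//B3LYP-D3(BJ)/def2-SVP in the gas phase. In electronic energy in the gas phase, the change from B3LYP-D3(BJ)/def2-SVP to M06-2X/def2-TZVP//B3LYP-D3(BJ)/def2-SVP raises the barrier, counted from the separated molecules, by 10.6 kcal/mol.

One level remains. Its single point yields a 55.8 kcal/mol barrier in electronic energy above the separated molecules at ωB97M-V/def2-TZVP//B3LYP-D3(BJ)/def2-SVP in the gas phase. In electronic energy in the gas phase, the change from B3LYP-D3(BJ)/def2-SVP to ωB97M-V/def2-TZVP//B3LYP-D3(BJ)/def2-SVP raises the barrier, counted from the separated molecules, by 8.5 kcal/mol.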